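The ring to watch is the one the reacting atoms make at the saddle point of `CC(C)/[CH:8]=[S+:6]/[O-:1].C[C:5](C(F)(F)F)=[CH2:7]>>CC(C)[C@H:8]1[S:6][O:1][CH2:7][C@@:5]1(C)C(F)(F)F`: five atoms, C8, S6, O1, C7 and C5, in an exo transition state. Endo and exo go by the alkene's methyl group here, and not by its trifluoromethyl group. The step drawn here, read from left to right, is a 1,3-dipolar cycloaddition of a sulfine (a thiocarbonyl oxide) to an alkene.

I start where I always start, with the drawing. On the left, C8 carries the isopropyl group and a hydrogen and is double-bonded to S6. S6 carries the formal positive charge and is joined to O1, which carries the formal negative charge. In the alkene, C5 carries a methyl group and a trifluoromethyl group, and C7 is the methylene end. Two new bonds form: C8-C5 and O1-C7. C8-S6 drops to a single bond, and C5-C7 drops to a single bond.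

The saddle point and the minima on both sides were optimised at B3LYP-D3(BJ)/def2-SVP in the gas phase. Every other level in this text is a single point on those geometries. When I read a barrier for a step, I look for the level written beside it. How high is the barrier at each level here? What reaction energy comes with each? How far do the levels stand from the one used for the optimisation?

Unless something else is named, an energy here is an electronic energy at B3LYP-D3(BJ)/def2-SVP in the gas phase, and a barrier is counted from the separated molecules. The saddle point of this step carries a barrier in electronic energy above the separated molecules at B3LYP-D3(BJ)/def2-SVP in the gas phase that comes to 8.6 kcal/mol. Now the other levels, one after another. The calculation next brings a barrier in electronic energy above the separated molecules at B3LYP/6-31G(d)//B3LYP-D3(BJ)/def2-SVP in the gas phase that comes to 19.5 kcal/mol. Second in line comes a barrier in electronic energy above the separated molecules at B3LYP-D3(BJ)/6-31G(d)//B3LYP-D3(BJ)/def2-SVP in the gas phase that comes to 8.8 kcal/mol. Then there is a barrier in electronic energy above the separated molecules at ωB97X-D/6-311+G(d,p)//B3LYP-D3(BJ)/def2-SVP in the gas phase that comes to 17.5 kcal/mol. The final level in the series brings a barrier in electronic energy above the separated molecules at ωB97M-V/def2-TZVP//B3LYP-D3(BJ)/def2-SVP in the gas phase that comes to 21.0 kcal/mol.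

Now the other end of the step, the product `CC(C)[C@H:8]1[S:6][O:1][CH2:7][C@@:5]1(C)C(F)(F)F`, with C8 joined to C5 and O1 joined to C7. The level of the optimisation assigns the step a -40.7 kcal/mol reaction energy in electronic energy between the separate, relaxed molecules of the two sides at B3LYP-D3(BJ)/def2-SVP in the gas phase. In the order used for the barriers, the series opens with a -27.7 kcal/mol reaction energy in electronic energy between the separate, relaxed molecules of the two sides at B3LYP/6-31G(d)//B3LYP-D3(BJ)/def2-SVP in the gas phase. Second in line comes a -38.9 kcal/mol reaction energy in electronic energy between the separate, relaxed molecules of the two sides at B3LYP-D3(BJ)/6-31G(d)//B3LYP-D3(BJ)/def2-SVP in the gas phase. Then there is a -37.3 kcal/mol reaction energy in electronic energy between the separate, relaxed molecules of the two sides at ωB97X-D/6-311+G(d,p)//B3LYP-D3(BJ)/def2-SVP in the gas phase. The series closes with a -30.8 kcal/mol reaction energy in electronic energy between the separate, relaxed molecules of the two sides at ωB97M-V/def2-TZVP//B3LYP-D3(BJ)/def2-SVP in the gas phase.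

Back to the barrier, the figure I look for beside any planned step. How far does each single point stand from the level of the optimisation? Taking the levels in the same order, set against B3LYP-D3(BJ)/def2-SVP, B3LYP/6-31G(d)//B3LYP-D3(BJ)/def2-SVP raises the barrier, counted from the separated molecules, by 10.9 kcal/mol, both in electronic energy in the gas phase. For the second in line, set against B3LYP-D3(BJ)/def2-SVP, B3LYP-D3(BJ)/6-31G(d)//B3LYP-D3(BJ)/def2-SVP moves the barrier, counted from the separated molecules, by 0.2 kcal/mol, which counts as about the same, both in electronic energy in the gas phase. For the third, set against B3LYP-D3(BJ)/def2-SVP, ωB97X-D/6-311+G(d,p)//B3LYP-D3(BJ)/def2-SVP raises the barrier, counted from the separated molecules, by 8.9 kcal/mol, both in electronic energy in the gas phase. And for the final level, set against B3LYP-D3(BJ)/def2-SVP, ωB97M-V/def2-TZVP//B3LYP-D3(BJ)/def2-SVP raises the barrier, counted from the separated molecules, by 12.4 kcal/mol, both in electronic energy in the gas phase.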